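The forecaster reasoned from the substituents at the outset. The reaction as drawn is `c1csc(/[CH:8]=[CH:2]/[CH:4]=[CH2:9])c1.N#C/[CH:7]=[CH:1]/C#N>>N#C[C@@H:7]1[CH2:9][CH:4]=[CH:2][C@H:8](c2cccs2)[C@H:1]1C#N`. As drawn, from left to right, this step is a Diels-Alder reaction. Partner A is `[CH2:9]=[CH:4]/[CH:2]=[CH:8]/c1cccs1`, which bears C2, C4, C8 and C9, and partner B is `N#C/[CH:7]=[CH:1]/C#N`, which bears C1 and C7. Partner A carries a chain of four carbon atoms in the order C8, C2, C4, C9, drawn with double bonds at C2-C8 and C9-C4 and a single bond at C4-C2. The thienyl ring stands on C8, whereas C9 is a bare methylene end. Partner B is drawn with a double bond at C7-C1 and one cyano group on each of these two carbons. Two bonds form, C9-C7 and C8-C1, and they close a six-membered ring in the product. In that ring C2-C8 and C9-C4 drop to single bonds, C4-C2 gains double-bond character, and C7-C1 drops to a single bond. The thienyl ring and both cyano groups remain on the new ring as substituents.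

The forecaster reasoned that the two cyano groups would make partner B strongly electron-poor. It reasoned that the thienyl ring on C8 would feed electron density into the diene of partner A. The forecaster concluded that this polarity-matched pairing should lower the barrier. It judged that one figure could be named for that barrier above the separated molecules. The forecaster argued that the two forming bonds should be unequally developed. It reasoned that the thienyl group would stabilise partial positive or radical character at C8. It expected the free end C9 to carry the larger frontier coefficient and to approach its partner more closely. The forecaster judged that C9-C7 should be the shorter bond at the saddle point and that C8-C1 should trail it. The forecaster inferred that the transition state should be early, since both distances should stay above those of finished single bonds and forming two sigma bonds from two pi bonds should release energy.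

Here the level is ωB97M-V/def2-TZVP//B3LYP-D3(BJ)/def2-SVP in the gas phase, energies are told in electronic energy and a barrier is measured from the separated molecules, save where something else is named. The calculation gives a barrier that comes to 13.8 kcal/mol above the separated molecules, in electronic energy at ωB97M-V/def2-TZVP//B3LYP-D3(BJ)/def2-SVP in the gas phase. The blind forecast of 15.0 kcal/mol for the barrier in electronic energy above the separated molecules at ωB97M-V/def2-TZVP//B3LYP-D3(BJ)/def2-SVP in the gas phase proved 1.2 kcal/mol too high, which counts as a hit. For the step as a whole there is a reaction energy that comes to -43.7 kcal/mol between the separate, relaxed molecules of the two sides, in electronic energy at ωB97M-V/def2-TZVP//B3LYP-D3(BJ)/def2-SVP in the gas phase.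

The reacting atoms form a ring of six atoms at the transition state. The optimised structure has a C9-C7 distance of 2.06 Å at the transition state. The forecast of 2.10 Å for C9-C7 proved 0.04 Å too long, which counts as a hit. The other forming bond comes in with a C8-C1 distance of 2.47 Å. The forecast of 2.45 Å for C8-C1 proved 0.02 Å too short, which counts as a hit. The finished ring carries a C9-C7 distance of 1.55 Å at the product end of the path and a C8-C1 distance of 1.58 Å.

The frontier orbitals come next. Partner A brings the HOMO of partner A at -5.6 eV at B3LYP-D3(BJ)/def2-SVP and the LUMO of partner A at -1.7 eV at B3LYP-D3(BJ)/def2-SVP. Partner B brings the HOMO of partner B at -8.5 eV at B3LYP-D3(BJ)/def2-SVP and the LUMO of partner B at -3.2 eV at B3LYP-D3(BJ)/def2-SVP. Set across the two molecules, the gap from the HOMO of partner B to the LUMO of partner A at B3LYP-D3(BJ)/def2-SVP, 6.8 eV, is larger than the gap from the HOMO of partner A to the LUMO of partner B at B3LYP-D3(BJ)/def2-SVP, 2.4 eV.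

Bond orders are Wiberg bond orders in the IAO basis and charges are IAO charges, at B3LYP-D3(BJ)/def2-SVP. Charge passes between the molecules: partner A has given up 0.23 e of charge at the transition state, and partner B has taken up 0.23 e of charge at the transition state. On partner B the path starts with C1 with a charge of -0.13 e at the reactant end of the path and reaches C1 with a charge of -0.21 e at the transition state.

The bonds themselves remain to be read. The transition state has a C9-C7 bond order of 0.47 and a C8-C1 bond order of 0.25. Within partner A the same structure has a C9-C4 bond order of 1.38, a C4-C2 bond order of 1.45 and a C2-C8 bond order of 1.41. Partner B contributes a C7-C1 bond order of 1.33. C9-C7 has covered 48% of the way to its product bond order, and C8-C1 has covered 26% of the way to its product bond order. The two forming bonds have made 37% of their change in bond order on average. On the place of the saddle point along the path: the blind forecast that the transition state would be early holds: the saddle point is early.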